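Which bonds change in `Cc1ccc(-[n:4]2[n:7][n:9][c:5](-c3ccccc3)[n:1]2)cc1>>Cc1ccc([N-:4][N+:1]#[C:5]c2ccccc2)cc1.[N:7]#[N:9]`, which groups stand at the reacting atoms, and what barrier does this step have? C5-N9 and N4-N7 have to be broken, and both lie in the tetrazole ring. As drawn, from left to right, this step is a loss of dinitrogen from a 2-substituted tetrazole to a nitrile imine. The reactant, `Cc1ccc(-[n:4]2[n:7][n:9][c:5](-c3ccccc3)[n:1]2)cc1`, has a five-membered ring of four nitrogen atoms and one carbon atom. Going round that ring, N4 is bonded to N7, N7 to N9, N9 to C5, C5 to N1, and N1 back to N4. N4 carries a tolyl group, a benzene ring with a methyl group para to the point of attachment. C5, the one ring carbon, carries an unsubstituted phenyl group. N1, N7 and N9 carry no substituent. No bond between two previously unbonded atoms has to be made. The two breaks cut the ring in two places and release the neighbours N7 and N9 as one unit, `[N:7]#[N:9]`, in which N7-N9 is drawn as a triple bond. The other product, `Cc1ccc([N-:4][N+:1]#[C:5]c2ccccc2)cc1`, is an open chain that runs from the phenyl group on C5 through N1 to the tolyl group on N4. In this chain, C5-N1 is drawn as a triple bond. N1 bears a formal positive charge and N4 a formal negative charge. Nothing was optimised in a solvent model: the gas-phase geometries are kept, and the energy in such a model is computed on them as they are; every barrier here is an electronic energy at B3LYP-D3(BJ)/def2-SVP; every barrier is taken from the reactant at its lowest located minimum. This step's barrier is 40.6 kcal/mol in a conductor-like polarizable continuum model of acetonitrile and 41.5 kcal/mol in the SMD (solvation model based on density) continuum model of acetonitrile: the change of model shifts the barrier by +0.9 kcal/mol. Across the 274 steps counted in this class, the shift of the barrier has +1.1 kcal/mol as its median and +0.7 kcal/mol to +1.3 kcal/mol as the span of eight in ten; this step is one of the counted; it lies within that span. When a further step of the class is taken up, the estimate of the barrier in the SMD model of acetonitrile is the value in the conductor-like model of acetonitrile plus 1.1 kcal/mol; the margin on that is 0.4 kcal/mol, the span's greatest distance from the median; the margin is on the shift alone, not on how true either model is. This step's barrier by the rule is 40.6 kcal/mol plus 1.1 kcal/mol, which is 41.7 kcal/mol; the calculation in the SMD model of acetonitrile gives 41.5 kcal/mol; the gap, 0.2 kcal/mol, lies inside the margin; the barrier in the conductor-like model of acetonitrile, left as it is, lies 0.9 kcal/mol from the value computed in the SMD model of acetonitrile.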